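How far along its path does the saddle point of the step `O=[S@:8]1[CH2:7][C:3](c2ccccn2)=[CH:1][CH2:2][O:9]1>>O=[S:8]=[O:9].c1ccc([C:3](=[CH2:7])[CH:1]=[CH2:2])nc1` lie, and how does that stand among the steps of its class?

Two bonds have to break, C7-S8 and C2-O9, and no new link between separate atoms is needed: what has to be made is double-bond character in bonds already present. C7-C3 rises to a double bond, C1-C2 rises to a double bond and O9-S8 rises to a double bond, while C3-C1 drops to a single bond.

The reactant `O=[S@:8]1[CH2:7][C:3](c2ccccn2)=[CH:1][CH2:2][O:9]1` is a ring of six atoms, read round as S8, C7, C3, C1, C2 and O9. S8 carries a second oxygen outside the ring through a double bond, and S8 is a stereocentre as drawn. One product is sulfur dioxide, `O=[S:8]=[O:9]`, whose two oxygens are O9 and the unlabelled oxygen on S8. The other product is `[CH2:2]=[CH:1][C:3](=[CH2:7])c1ccccn1`, an open chain of the four carbons C7, C3, C1 and C2 with its two double bonds at the ends of the chain.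

The step drawn here, read from left to right, is a retro-hetero-Diels-Alder loss of sulfur dioxide from a sultine to a diene.

Read round the ring, the step takes S8 and O9 out as one small molecule, and the four carbons stay joined to one another. S8 parts from C7, and O9 parts from C2.

The reacting atoms carry the following groups. C7 is a methylene group between S8 and C3, and C2 is a methylene group between C1 and O9; both become the methylene ends of the diene. C1 carries one hydrogen. C3 carries no hydrogen: it bears a pyridyl group, attached through the ring carbon next to the pyridine nitrogen. That group stays on C3 from reactant to product, and none of its bonds stands among those that change. In the diene it sits on an inner carbon of the chain, with C7 as the neighbouring end. At the saddle point the reacting atoms form a ring of six atoms, and the shape of the transition state is endo.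

Counted from the minimum at the reactant end of the path, the energies are electronic, at B3LYP-D3(BJ)/def2-SVP in the gas phase; how far a bond has come is measured by the share made of its change in Wiberg bond order from end to end of the path.

This step's barrier is 20.8 kcal/mol and its reaction energy +10.2 kcal/mol.

The saddle point in numbers: C7-S8 2.19 Å (bond order 0.46) and C2-O9 2.01 Å (bond order 0.37).

At the saddle point the two breaking bonds have come 56% of their way on the mean; its class, 134 steps computed alike, has a median of 55%, with eight of ten from 52% to 57%: this step lies at the upper edge of that span, within a point of its end.

Cut in two at their median reaction energy, +6.8 kcal/mol, these steps part so: the less uphill half has its saddle points at a median of 54%, the other half at 56%: in this class the bonds have come less far at the saddle points of the less uphill steps; this step is of the more uphill half.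

Three classes computed alike, in the order of their median reaction energies, each with that median and with the median of how far the bonds have come at its saddle points: 51 steps of the kind a 1,3-dipolar cycloaddition of a nitrile imine to a nitrile: -78.8 kcal/mol, 17%; 127 steps of the kind a [3,3]-sigmatropic rearrangement of an allylic imidate to an amide (the Overman type): -20.0 kcal/mol, 45%; this step's own class, 134 steps: +6.8 kcal/mol, 55%.

A next step of this step's class has 3 points to allow for around the class's median: eight of ten or more of its steps keep within that; less far the less uphill that next step is.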